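Here is the coupling step I want to walk through with you: `[Pd+:4](<-[OH:3][B-:2](O)(O)[c:5]1sccc1)([c:6]1cc(C(O)=O)c([n+](c1)[O-])N)<-[P:1](C1CCCCC1)(c1ccccc1-c1c(OC)cccc1OC)C1CCCCC1>>[Pd:4](<-[P:1](C1CCCCC1)(C1CCCCC1)c1c(cccc1)-c1c(OC)cccc1OC)([c:5]1cccs1)([c:6]1c[n+](c(N)c(c1)C(=O)O)[O-])<-[OH:3][B:2](O)O` Pd4-C5 forms and C5-B2 breaks. What happens here is the transmetalation of an aryl boronate to palladium. All the figures below come from a single calculation. A neural network potential named OrbMol v2 supplied the structures and energies.

Read the drawing first. Pd4 holds the phosphine through P1, a pyridine oxide ring through C6, and the boronate through its hydroxyl oxygen O3. P1 belongs to dimethoxybiphenylyl dicyclohexylphosphine. The pyridine oxide ring also carries an amino group and a carboxylic acid, and it stays on Pd4 from start to finish. B2 carries O3, two further hydroxyl groups and C5, the thiophene carbon beside the sulfur. The thienyl group is what moves, from B2 over to Pd4. At the start C5 is bound to B2 and already reaches the fourth site on Pd4.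

The drawing leaves a few things open. Where do the groups on palladium sit at the top? How far has the thienyl group travelled by then? Do the other bonds move along with it?

At the top the four atoms on Pd4 pair off, C5 across from P1 and O3 across from C6. The angle P1-Pd4-C5 is 175° at the top and 175° at the finish. At the outset Pd4-C5 is 2.35 Å, at the top 2.14 Å, at the finish 2.03 Å. C5-B2 moves from 1.65 Å at the outset to 2.04 Å at the top. At the finish, B2 carries only its hydroxyl groups, and O3 still sits on Pd4. B2-O3 is 1.53 Å at the outset, 1.46 Å at the top and 1.41 Å at the finish. Pd4-C6 is 1.99 Å at the outset, 1.99 Å at the top and 1.98 Å at the finish. Pd4-P1 reads 2.30 Å at the top, against 2.26 Å at the outset and 2.37 Å at the finish. The potential approximates ωB97M-V/def2-TZVPD.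

Now the energies. Barriers start from the first minimum, in gas-phase electronic energy. The thienyl transfer has to clear a barrier of 10.9 kcal/mol. One initial conformer underlies the barrier. Counted from the start, the final form is 1.9 kcal/mol lower. The finish faces a return barrier of 12.8 kcal/mol. Only this step of the coupling was computed, starting from the bound boronate.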